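What is actually drawn, before anything is claimed about it? The reaction is `C=C[CH:8]=[O:7].C[O:3][CH:4](C)[CH3:6]>>C[CH:4]=[CH2:6].C=C[CH:8]([OH:7])[O:3]C`. On the left, C8 is the carbonyl carbon of the aldehyde: it holds O7 by a double bond and carries a vinyl group. That vinyl group has no labelled atom, and its double bond stands on both sides of the arrow. In the ether, O3 carries a methyl group and is bonded to C4. C4 bears a second methyl group and C6, and H6 is one of the hydrogens on C6. Neither partner carries a formal charge as drawn, and neither product does.

Which bonds must change can also be read from the two sides. O3-C8 forms and H6-O7 forms, while C6-H6 breaks and C4-O3 breaks. C8-O7 drops to a single bond, and C4-C6 rises to a double bond. O3 keeps its methyl group and exchanges C4 for C8 as its other partner. C6 ends as the methylene end of `[CH2:6]=[CH:4]C`, and C8 ends in `C=C[CH:8]([OH:7])[O:3]C`, bearing O3 and O7 with the former H6 on it. Counting H6, O7, C8, O3, C4 and C6 gives the ring of six atoms that the reacting atoms form at the transition state.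

Three things remain that no drawing supplies: how high the saddle stands, where on the path it lies, and how the bond changes are spread along that path. A forecast from the structures alone is worth stating here. The forecaster reasoned that C6-H6 would be an ordinary bond without activation and that C4-O3 would be a strong ether bond. It concluded that breaking both in one event should carry a heavy price. The forecaster expected the hydrogen transfer to O7 and electrophilic character at C8 to come first. It pictured O3 bonding to C8 while still attached to C4. The transition state should then lie late, with the heavy-atom cleavage still ahead. The forecaster expected the path to run in two stages, a hydrogen transfer with oxygen attack and then the rupture of the ether bond.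

Can any of this be tested? A number means little until its convention is stated. What follows is electronic energy at B3LYP-D3(BJ)/def2-SVP in the gas phase wherever nothing else is named, with each barrier counted from the complex of the two partners. Bond orders need the same care. Bond orders are Wiberg bond orders in the IAO basis and charges are IAO charges.

Where along the path does the transition state stand? The transition state lies at 67% of the stretch of the path in which the bonds change. What do the four ring bonds look like at that spot? 67% into the stretch of the path in which the bonds change, the electronic energy at B3LYP-D3(BJ)/def2-SVP in the gas phase stands at 59.4 kcal/mol above the complex of the two partners; O3-C8 is 1.65 Å long (bond order 0.61), H6-O7 is 1.35 Å long (0.33), C6-H6 is 1.29 Å long (0.53), C4-O3 is 1.96 Å long (0.40). The blind forecast that the transition state would be late does not hold: judged by how far the bond changes have come, the transition state is central.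

How high is the saddle, and does the answer rest on one method alone? The climb comes out as a barrier of 59.4 kcal/mol in electronic energy above the complex of the two partners at B3LYP-D3(BJ)/def2-SVP in the gas phase. Beside it stands a barrier of 63.2 kcal/mol in electronic energy above the complex of the two partners at ωB97M-V/def2-TZVP//B3LYP-D3(BJ)/def2-SVP in the gas phase. For the height itself, the blind forecast of 52.0 kcal/mol for the barrier in electronic energy above the complex of the two partners at B3LYP-D3(BJ)/def2-SVP in the gas phase was 7.4 kcal/mol too low.

Do the bonds change together or one after the other? Begin with the two bonds at O3. O3-C8 reaches half of its change at 57% of the stretch of the path in which the bonds change, and C4-O3 reaches half of its change at 64% of that stretch. Then come the two bonds at H6. C6-H6 reaches half of its change at 68% of that stretch, and H6-O7 reaches half of its change at 69% of that stretch. The forecast that the hydrogen transfer would come first does not hold: both bonds at H6 trail O3-C8. The blind forecast that O3-C8 would change before C4-O3 along the path has the numbers leaning in its favour: they put O3-C8 ahead, though not by enough on every measure for a firm call. The forecast that the path would run in two stages does not hold: along the path the bonds change in one stage.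

And beyond the saddle, what remains of C6-H6 and C4-O3? 98% into the stretch of the path in which the bonds change, the electronic energy at B3LYP-D3(BJ)/def2-SVP in the gas phase stands at 30.5 kcal/mol above the complex of the two partners; O3-C8 is 1.45 Å long (bond order 0.90), H6-O7 is 0.98 Å long (0.78), C6-H6 is 1.82 Å long (0.07), C4-O3 is 2.22 Å long (0.07). At 98% of that stretch the path is not yet at its end: the energy there lies 19.9 kcal/mol above the minimum at the product end of the path. The step carries a 10.6 kcal/mol reaction energy in electronic energy between the minima at the two ends of the path at B3LYP-D3(BJ)/def2-SVP in the gas phase.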